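`C[C@@:5]1(c2c(F)c(F)c(F)c(F)c2F)[CH:6]=[CH:9][O:3]1>>C/[C:5](c1c(F)c(F)c(F)c(F)c1F)=[CH:6]/[CH:9]=[O:3]`

`C[C@@:5]1(c2cccc(F)c2)[CH:6]=[CH:9][O:3]1>>C/[C:5](c1cccc(F)c1)=[CH:6]/[CH:9]=[O:3]`

Each of the two reactions drawn here, read from left to right, is a four-electron ring opening of a 2H-oxete.

Swap one ring on C5 and you go from one substrate to the other. The pentafluorophenyl member has an aryl ring with fluorine on all five open positions. The 3-fluorophenyl member has an aryl ring with one fluorine, meta to the bond to C5, and hydrogen on the other four positions. Nothing else in the drawing differs.

Each reactant is a small four-membered ring holding one oxygen and three carbons. Walk round it: O3 is bonded to C5 and to C9, C9 is double-bonded to C6, and C6 is bonded to C5. C5 carries the aryl ring and a methyl group, and it is a stereocentre in the reactant.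

In both reactions O3-C5 breaks, and that opens the ring. No pair of atoms that started apart becomes bonded. As drawn, O3-C9 rises to a double bond, C6-C5 rises to a double bond, and C9-C6 drops to a single bond. The aryl ring that differs is attached directly to C5, one end of the bond that breaks.

The products are open-chain aldehydes. C9 is the aldehyde carbon, double-bonded to O3 and joined to C6. C5 keeps its methyl group and aryl ring, and it is no longer a stereocentre.

The geometries come from B3LYP-D3(BJ)/def2-SVP for both kinds of energy, the harmonic frequencies from the same level; no lower barrier is named where the two lie within 1.0 kcal/mol; the level B3LYP-D3(BJ)/def2-SVP and the gas phase hold for every barrier here; a barrier means, for both members, the height above the reactant at its lowest located minimum; 298.15 K and 1 atm, ideal gas, are the conditions of the free energies.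

The pentafluorophenyl member's barrier stands at 23.9 kcal/mol and the 3-fluorophenyl member's at 21.9 kcal/mol in electronic energy; the gap is 2.0 kcal/mol, and the lower barrier is the 3-fluorophenyl member's.

In free energy the calculation gives 21.8 kcal/mol for the pentafluorophenyl member and 20.0 kcal/mol for the 3-fluorophenyl member; the 3-fluorophenyl member's is the lower by 1.8 kcal/mol.

Going from electronic energy to free energy, the barrier of the pentafluorophenyl member moves by -2.1 kcal/mol, that of the 3-fluorophenyl member by -1.9 kcal/mol: the gap (the 3-fluorophenyl member's barrier less the pentafluorophenyl member's) goes from -2.0 kcal/mol to -1.8 kcal/mol and so moves by 0.2 kcal/mol.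

With 368 pairs of 264 reactions of this class counted, a single barrier moves by a median of 1.9 kcal/mol, the gap of a pair by a median of 0.4 kcal/mol, signs left aside; eight of ten gaps keep within 1.0 kcal/mol; where the gap is called in electronic energy, in 296 pairs, the order holds in free energy in 282, turns in none and is too close to call in 14; this pair is among those counted.

Should a further pair of this class come up, the gap in free energy is estimated as the gap in electronic energy, plus or minus 1.0 kcal/mol in eight cases of ten; against a gap's 0.4 kcal/mol, a barrier's own median move is 1.9 kcal/mol: twice as much or more; these numbers are on the change of the kind of energy alone, not on how true the harmonic treatment is.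

For this pair the gap's move is 0.2 kcal/mol: within the 1.0 kcal/mol of eight in ten; the order of the two holds, with the 3-fluorophenyl member the lower in electronic energy as in free energy.

How often such an estimate holds was counted on some computed cases of the class; for further cases it may hold less often.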